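I start with the bonds. Reading `[c:2]1c(c(O)c(Br)c(c1CNc1nc2c(cn1)ncn2[C@H]1[C@H](O)[C@H](O)[C@H](O1)CO)Br)OC[CH:1]=[CH2:4]>>Oc1c(c(c([c:2]2[CH2:4][CH:1]COc12)CNc1ncc2c(n([C@H]3[C@H](O)[C@H](O)[C@H](O3)CO)cn2)n1)Br)Br`, I need C4-C2 to form, and no bond breaks as drawn. C4-C1 is a double bond in the reactant and becomes a single bond in the product. The change drawn is a closure of a six-membered ring by an aryl radical onto an allyl group.

What sits on the reacting atoms? C2 is a carbon of the benzene ring, drawn as the radical centre, and it carries no hydrogen. One neighbour of C2 bears the oxygen of the allyl group. The other neighbour of C2 bears the methylene of the amine side chain. Further round the ring stand two bromine atoms and a hydroxyl group. C4 is the terminal methylene of the allyl group. C1 is the inner alkene carbon, joined to the methylene on oxygen. In the product, C1 is the carbon drawn as the radical centre.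

Now I commit to the geometry. How far apart are C4 and C2 in the transition structure? How long is C4-C1 there? The optimised structure has C4-C2 of length 2.31 Å at the saddle point and a C4-C1 distance of 1.35 Å at the saddle.

I set the outer pictures beside that. On the one side I note a C4-C1 length of 1.32 Å at the start of the path. On the other I note a C4-C1 distance of 1.49 Å at the path's product end and a C4-C2 distance of 1.52 Å at the product end.

How high is the step, and where does it finish? For the energies, the zero is the minimum at the start of the path, with gas-phase electronic energy. The source of both geometries and energies is a neural network potential named OrbMol v2. The calculation finds a 10.0 kcal/mol barrier. The step finishes with a reaction energy of -28.7 kcal/mol, between the two end minima. The path started from one starting conformer. The potential imitates ωB97M-V/def2-TZVPD.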